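Which bonds have to be made and broken in this step, and between which atoms? Three drawn bonds change in this reaction: `COC(OC)[C@@H:1](C)[C:9](=O)[CH:3]=[N+:6]=[N-:5]>>COC(OC)[C@@H:1](C)[CH:3]=[C:9]=O.[N:6]#[N:5]`. As drawn, from left to right, this step is a Wolff rearrangement. C1-C3 is the new bond, and C1-C9 and C3-N6 are the two that are lost. The reactant is a diazo ketone. Its C9 is a carbonyl carbon, bonded to C1 on one side and to C3 on the other. C3 carries one hydrogen and the diazo group, in which N6 bears the formal positive charge and N5 the formal negative charge. C1 is a stereocentre with one hydrogen, a methyl group and a carbon bearing two methoxy groups. C1 passes from C9 to C3. C9-C3 rises to a double bond. The organic product is a ketene, in which C3 carries C1 and one hydrogen, and C9 carries the oxygen by a double bond. N6 and N5 leave as dinitrogen, joined by a triple bond. Each barrier stands above the reactant at its lowest located minimum; the level is B3LYP-D3(BJ)/def2-SVP throughout, and the kind of energy is electronic; every structure stays as optimised in the gas phase; a solvent model changes the energy alone. In a conductor-like polarizable continuum model of acetonitrile this step's barrier is 42.3 kcal/mol; in the SMD (solvation model based on density) continuum model of acetonitrile it is 42.8 kcal/mol: a change of +0.5 kcal/mol. Looking at all 110 counted steps of this class, the median of the shifts is +0.6 kcal/mol, and +0.3 kcal/mol to +0.8 kcal/mol is the span of eight in ten; this step belongs to those counted and lies within that span. Should a further step of the class come up, add 0.6 kcal/mol to the value in the conductor-like model of acetonitrile, and the result estimates that step's barrier in the SMD model of acetonitrile; the margin on that is 0.3 kcal/mol (so far does the span reach from its median); the margin tells how well the one model's barrier can stand in for the other's, nothing on either model's accuracy. Worked through for this step, 42.3 kcal/mol plus 0.6 kcal/mol equals 42.9 kcal/mol; computed in the SMD model of acetonitrile, the barrier is 42.8 kcal/mol; the gap, 0.1 kcal/mol, lies inside the margin; the barrier in the conductor-like model of acetonitrile, left as it is, lies 0.5 kcal/mol from the value computed in the SMD model of acetonitrile. On the same geometries the more reliable ωB97M-V/def2-TZVP puts this step's gas-phase barrier 10.6 kcal/mol lower than B3LYP-D3(BJ)/def2-SVP does.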